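Look at what sits on the atoms that will react. In the diazo compound `C[Si](C)(C)[CH:4]=[N+:9]=[N-:8]`, the carbon C4 carries a trimethylsilyl group and one hydrogen, and it is double-bonded to N9, which bears a formal plus charge; N8, at the end of the chain, bears a formal minus charge. In the alkyne `CC(=O)[C:7]#[CH:6]`, C7 carries an acetyl group and C6 carries one hydrogen, so the two ends of the triple bond are different. The whole reaction as drawn is `C[Si](C)(C)[CH:4]=[N+:9]=[N-:8].CC(=O)[C:7]#[CH:6]>>CC(=O)[C:7]1=[CH:6][N:8]=[N:9][C@@H:4]1[Si](C)(C)C`.

Now read the product from its labels. C4 is bonded to C7, and N8 is bonded to C6. That pairing puts the silyl-bearing carbon beside the acetyl-bearing carbon, so the two groups end up on neighbouring ring atoms, while C6 keeps its hydrogen. The product holds a ring of five atoms, running C4, C7, C6, N8, N9 and back to C4. Both nitrogens stay in that ring, and every atom of the two partners is still there in the product. Two bonds form, C4-C7 and N8-C6. C4-N9 drops to a single bond, and C7-C6 drops to a double bond. N9-N8 is drawn as a double bond on both sides of the arrow. The formal charges of the diazo unit are gone from the drawn product. C4 ends up with four different groups on it, the silyl group, a hydrogen, N9 and C7, which makes it a stereocentre. At the transition state the reacting atoms form a ring of five atoms. How high is the barrier for this step?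

Energies are electronic, at B3LYP-D3(BJ)/def2-SVP; the barrier is counted from the complex of the two partners; each number in a solvent rests on single points at the gas-phase geometries and is set against the gas phase; 0.5 kcal/mol or less counts as about the same. The calculation gives the step a barrier of 15.1 kcal/mol in the gas phase. In the conductor-like model acetonitrile lowers the barrier by 0.1 kcal/mol and toluene leaves it unchanged to the tenth of a kcal/mol: both count as about the same as in the gas phase. In SMD acetonitrile lowers the barrier by 0.2 kcal/mol and toluene lowers it by 0.2 kcal/mol: both count as about the same as in the gas phase. The conductor-like model and SMD lie within 0.5 kcal/mol of each other in the barrier, for each solvent. The charges are IAO charges. The labelled atoms are C4 and the two nitrogens N9 and N8 of the diazo unit, along with the alkyne carbons C7 and C6; at them C4-C7 and N8-C6 form, C4-N9 drops to a single bond and C7-C6 drops to a double bond. The labelled atoms bear 0.22 e less charge, whatever its sign, at the transition state than at the reactant end of the path. In every 100 steps computed alike whose labelled atoms bear over 0.10 e less charge, signs aside, at the transition state, acetonitrile in the conductor-like model lowers the barrier in 31, raises it in 34 and leaves it about the same in 35: this step belongs to the 35 with about the same barrier; in SMD acetonitrile leaves this step's barrier about the same.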